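`C[N+:9](=[CH2:3])[CH2-:4].N#CC[CH:6]=[CH2:8]`

Trust nothing until the bonds are named. Two bonds form, C3-C8 and C4-C6, in `C[N+:9](=[CH2:3])[CH2-:4].N#CC[CH:6]=[CH2:8]>>C[N:9]1[CH2:3][CH2:8][C@@H:6](CC#N)[CH2:4]1`. No drawn bond breaks outright. C3-N9 drops to a single bond. C8-C6 drops to a single bond. As drawn, from left to right, this step is a 1,3-dipolar cycloaddition of an azomethine ylide to an alkene.

Now the drawing, atom by atom. In `[CH2:3]=[N+:9]([CH2-:4])C` the nitrogen N9 carries a methyl group and is joined to two carbons, C3 by a double bond and C4 by a single bond, and the formal charges stand as plus on N9 and minus on C4. In `[CH2:8]=[CH:6]CC#N` the double bond joins C6 and C8; C8 is a bare methylene end, and C6 bears the cyanomethyl group. The drawing pairs C3 with C8 and C4 with C6. A ring closes: `C[N:9]1[CH2:3][CH2:8][C@@H:6](CC#N)[CH2:4]1` has five ring atoms, N9, C3, C8, C6 and C4 in turn, with the methyl group still on N9 and the cyanomethyl group still on C6. The calculated transition state is the endo one, and its reacting atoms form a ring of five.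

A drawing settles the connections and leaves the path open. The calculation has to be asked, and its terms come first. Unless something else is named, an energy here is an electronic energy at B3LYP-D3(BJ)/def2-SVP in the gas phase and a barrier is counted from the complex of the two partners. The charges are IAO charges and the bond orders are of Wiberg's kind, in the IAO basis.

How far apart stand C3 and C8, and C4 and C6, near the start of the stretch in which the bonds change? 2% into the stretch of the path in which the bonds change, the electronic energy at B3LYP-D3(BJ)/def2-SVP in the gas phase stands at 0.6 kcal/mol above the complex of the two partners; C3-C8 is 2.76 Å long (bond order 0.11), C4-C6 is 2.80 Å long (0.10). Where on that stretch does the saddle point lie? The transition state comes at 28% of the stretch of the path in which the bonds change. Is that per cent the one measure of its position? Judged by how far the bond changes have come at the transition state, 21% on average (under 40% early, over 60% late), the transition state is early; the per cent of the stretch says where it lies on the way, which is another measure. How high does it stand? The calculation finds a 1.8 kcal/mol barrier in electronic energy above the complex of the two partners at B3LYP-D3(BJ)/def2-SVP in the gas phase. Beside it stands a 3.3 kcal/mol barrier in electronic energy above the complex of the two partners at ωB97M-V/def2-TZVP//B3LYP-D3(BJ)/def2-SVP in the gas phase.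

The path has a single stage. The atom pairs need a test of their own. Do C3-C8 and C4-C6 change together, or one after the other? Along the path C3-C8 and C4-C6 change together. At which point of the stretch is each of them half changed? C3-C8 is half changed at 50% of the stretch of the path in which the bonds change, and C4-C6 is half changed at 52% of that stretch.

Take C3 and C8, and C4 and C6, once more: what separates them further along? 77% into the stretch of the path in which the bonds change, the electronic energy at B3LYP-D3(BJ)/def2-SVP in the gas phase stands at 24.3 kcal/mol below the complex of the two partners; C3-C8 is 1.91 Å long (bond order 0.83), C4-C6 is 1.97 Å long (0.77). Take care: the point at 77% of that stretch is not the path's end: its energy stands 34.8 kcal/mol above the minimum at the product end of the path. For the step, the calculation gives a -59.1 kcal/mol reaction energy in electronic energy between the minima at the two ends of the path at B3LYP-D3(BJ)/def2-SVP in the gas phase.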